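`CO[C:5]1=[CH:8][C:7](=O)[C@@H:3]1OC(F)(F)F`

Start with the groups at the reacting atoms: a methoxy group sits on C5, a trifluoromethoxy group sits on C3, and C7 carries the carbonyl oxygen. The step as drawn, labels included: `CO[C:5]1=[CH:8][C:7](=O)[C@@H:3]1OC(F)(F)F>>CO/[C:5]([CH:8]=[C:7]=O)=[CH:3]/OC(F)(F)F`. The step drawn here, read from left to right, is an electrocyclic ring opening of a cyclobutenone to a vinylketene.

The reactant is one ring of four carbons, with a ketone and one double bond in it. Going by the labels, C5 and C8 share that double bond, C7 is the ketone carbon, and C3 is the drawn stereocentre, with one hydrogen on it. The product is an open chain: a ketene unit, with C7 as its central carbon between the oxygen and C8, joined through C8 to an alkene that carries both oxygen groups.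

Only one bond is actually cut: C7-C3 breaks, and that opens the ring. The rest happens between atoms that were already bonded. C5-C3 rises to a double bond, C7-C8 rises to a double bond, and C8-C5 drops to a single bond. C3 is no longer a stereocentre on the product side, and the alkene has a drawn geometry in its place: the methoxy oxygen on C5 and the trifluoromethoxy oxygen on C3 stand on opposite sides of C5-C3. The ketene chain on C5 stands on the same side as the trifluoromethoxy oxygen.

For both reaction energies the reactant side's energy is taken off the product side's: a difference between the reactant and the product, each at its lowest located minimum; throughout this class one molecule becomes another; a single level serves throughout, B3LYP-D3(BJ)/def2-SVP in the gas phase, for geometries and harmonic frequencies too; each species counts as an ideal gas at 1 atm, 298.15 K. This step's reaction energy: 1.0 kcal/mol in electronic energy, -1.0 kcal/mol in free energy; the correction is -2.0 kcal/mol. The number of molecules stays the same, so translation and nearly all rotation carry over: the entropy term alone comes to -1.1 kcal/mol; zero-point energy and thermal enthalpy make up the other -0.9 kcal/mol of the correction. Leaving the class aside and counting all 14,077 computed steps in which one molecule becomes another, none larger than 26 non-hydrogen atoms, the corrections have their median at 0.0 kcal/mol; -1.7 kcal/mol to +2.8 kcal/mol holds four in five; without a class to go by, the estimate is the electronic reaction energy itself, give or take 2.8 kcal/mol. -1.8 kcal/mol is the median correction of 919 counted steps of this one class; four in five of them lie from -2.7 kcal/mol to -0.9 kcal/mol; this step lies inside that range. The class's rule gives a further step's reaction energy in free energy as its electronic reaction energy less 1.8 kcal/mol, give or take 0.9 kcal/mol, as far as that range reaches from the median; it is the correction's spread that the margin measures: how accurate the reaction energy is at this level is another matter. On this step the coarser rule adds nothing: 1.0 kcal/mol against -1.0 kcal/mol computed, 2.0 kcal/mol apart, inside the coarser rule's margin of 2.8 kcal/mol. The class's rule, worked likewise: 1.0 kcal/mol less 1.8 kcal/mol gives -0.8 kcal/mol, 0.2 kcal/mol from the computed -1.0 kcal/mol, inside the class's margin of 0.9 kcal/mol; here the class's rule comes nearer.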